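Notes on a pair, the chloro member and then the methoxy member:

`[CH:5]#[N+:6][O-:3].O=C1CCC[C:1](Cl)=[CH:7]1>>O=C1CCC[C@:1]2(Cl)[CH:5]=[N:6][O:3][C@H:7]12`

`[CH:5]#[N+:6][O-:3].CO[C:1]1=[CH:7]C(=O)CCC1>>CO[C@@:1]12CCCC(=O)[C@@H:7]1[O:3][N:6]=[CH:5]2`

Taken from left to right as drawn, the one reaction is a 1,3-dipolar cycloaddition of a nitrile oxide to an alkene and so is the other.

Same in both reactions: one left-hand molecule is the chain of C5, N6 and O3, with C5 triple-bonded to N6, a positive charge on N6 and a negative charge on O3. The other left-hand molecule is a six-membered ring with a ketone carbon and the double bond C1-C7, and C7 is the alkene carbon attached to that ketone carbon. Each right-hand side is a single molecule with two rings. The new ring has five atoms, C1, C5, N6, O3 and C7, and it shares the C1-C7 bond with the six-membered ring. Two bonds form: C5-C1 and O3-C7. C1-C7 drops to a single bond, C5-N6 drops to a double bond, and the drawn charges on N6 and O3 are gone. The one changed group stands on C1: a chlorine in the chloro member, a methoxy group joined through its oxygen in the methoxy member. On the left-hand side, it sits on an atom of the reacting double bond. On the right-hand side, it sits on that same atom, which now also carries the new bond to C5.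

Lower means further towards the negative; at 1.0 kcal/mol or less apart, two reaction energies are too close to call; the four numbers rest on the structures optimised in the gas phase; the four reaction energies are electronic energies, computed at B3LYP-D3(BJ)/def2-SVP; a reaction energy is, for both members, the difference between the separate, relaxed molecules of the two sides, left-hand side subtracted from right-hand side.

In the gas phase the reaction energy of the chloro member is -32.4 kcal/mol and that of the methoxy member -24.5 kcal/mol; the two differ by 7.9 kcal/mol, with the chloro member the lower.

In a conductor-like polarizable continuum model of toluene, -31.6 kcal/mol is computed as the reaction energy of the chloro member, -23.2 kcal/mol as that of the methoxy member: a difference of 8.4 kcal/mol, and the chloro member lies lower.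

The difference, the methoxy member's reaction energy less the chloro member's, is itself a reaction energy: that of a formal exchange, the methoxy member's reaction run forwards and the chloro member's run backwards.

The shifts from the gas phase to the conductor-like model of toluene are +0.8 kcal/mol (the chloro member) and +1.3 kcal/mol (the methoxy member); that takes the difference from +7.9 kcal/mol to +8.4 kcal/mol: a change of 0.5 kcal/mol.

For 865 pairs from 961 reactions of the class, this change of medium shifts a reaction energy by 0.4 kcal/mol and the difference within a pair by 0.3 kcal/mol, median sizes; in eight pairs out of ten the difference changes by at most 0.7 kcal/mol; of 624 pairs with a lower member in the gas phase, that member is still the lower in the conductor-like model of toluene in 589, the other one in none, and the call is too close in 35; this pair was itself counted.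

For one more pair from the class, the difference in the gas phase serves as the estimate in the conductor-like model of toluene, to within 0.7 kcal/mol eight times out of ten; of the 624 ranked pairs the ranking survives in 589; single reaction energies are shifted more, but less than twice as much: 0.4 kcal/mol against 0.3 kcal/mol in the median; the 0.7 kcal/mol reflects how the differences scatter, not how accurate the continuum model is.

For this pair the rule is off by 0.5 kcal/mol, a miss within the 0.7 kcal/mol that covers eight pairs in ten; and the chloro member keeps the lower reaction energy from the gas phase to the conductor-like model of toluene.

How often such an estimate holds was counted on some computed cases of the class; for further cases it may hold less often.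

B3LYP-D3(BJ)/def2-SVP puts the gas-phase reaction energies too high: on the same geometries ωB97M-V/def2-TZVP gives -39.8 kcal/mol for the chloro member and -32.6 kcal/mol for the methoxy member.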